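Let us start with what hangs on the reacting atoms in `C=N[CH:3]([O:2]C[C:4](N)=[CH2:6])[CH3:8]`. C3 carries four things: the imine nitrogen, the ether oxygen O2, the methyl carbon C8 and a hydrogen. O2 is bonded to a methylene group, and that methylene group is bonded to C4. C4 bears an amino group and is doubly bonded to the terminal methylene C6. H8 is one of the hydrogens on C8. On the product side we draw `C=N[CH:3]=[CH2:8]` and `N[C:4]1([CH3:6])C[O:2]1`, the second of them a ring of three atoms.

Now the bookkeeping. C6-H8 forms and C4-O2 forms. H8-C8 breaks and O2-C3 breaks. C3-C8 rises to a double bond, and C4-C6 drops to a single bond. At the saddle point the reacting atoms form a ring of six atoms.

Before any number goes on the board, we write down what a forecaster who saw only these drawings made of them. The forecaster reasoned that the imine nitrogen on C3 could support positive charge there as O2 leaves, so the ether cleavage should come early. It reasoned that H8 landing on C6 would turn C4 into an iminium-like centre, and that only then would the oxygen attack C4. The closure of the small ring was therefore expected after the cleavage. The forecaster pictured a path in two stages over a single saddle, with hydrogen shift and cleavage expected to run ahead of the ring closure. The forecaster judged that the product ring would be costly and the gain in conjugation small, so the saddle should sit late, toward the ring-closing end. For the height, the forecaster argued that an unactivated methyl hydrogen and energy-rich products should give a barrier above that of an ordinary retro-ene process.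

Now we walk along the path. A word on conventions: the bond orders are of Wiberg's kind, in the IAO basis and the charges are IAO charges. And for the heights, energies are given in electronic energy at B3LYP-D3(BJ)/def2-SVP in the gas phase, unless something else is named, and a barrier is counted from the minimum at the reactant end of the path.

Where is the top? In the calculation, the transition state comes at 42% of the stretch of the path in which the bonds change. On its position: the blind forecast that the transition state would be late does not hold: judged by how far the bond changes have come, the transition state is central.

How high is it? At the saddle point we have a 68.2 kcal/mol barrier in electronic energy above the minimum at the reactant end of the path at B3LYP-D3(BJ)/def2-SVP in the gas phase. The single point on the same geometry yields a 77.7 kcal/mol barrier in electronic energy above the minimum at the reactant end of the path at ωB97M-V/def2-TZVP//B3LYP-D3(BJ)/def2-SVP in the gas phase. Set against that height, the blind forecast of 58.0 kcal/mol for the barrier in electronic energy above the minimum at the reactant end of the path at B3LYP-D3(BJ)/def2-SVP in the gas phase was 10.2 kcal/mol too low.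

Next we stop just past the saddle and look at where H8 sits between C8 and C6, and at what O2 is still attached to: at 50% of the stretch of the path in which the bonds change the electronic energy at B3LYP-D3(BJ)/def2-SVP in the gas phase is 62.7 kcal/mol above the minimum at the reactant end of the path, with C6-H8 at 1.13 Å (bond order 0.76), C4-O2 at 2.23 Å (0.25), H8-C8 at 1.73 Å (0.13), O2-C3 at 2.38 Å (0.09).

What remains to look at from here on is the distance from O2 to C4, with the two fragments moving apart. Near the product end of the stretch, at 99% of that stretch the energy is 41.7 kcal/mol, with C6-H8 at 1.10 Å (bond order 0.92), C4-O2 at 1.63 Å (0.72), H8-C8 at 2.20 Å (0.02), O2-C3 at 2.73 Å (0.01).

Now the question of sequence among the four bonds. For the hydrogen, along the path H8-C8 and C6-H8 change together. For the oxygen and its two partners, the blind forecast that O2-C3 would change before C4-O2 along the path holds: along the path C4-O2 lags behind O2-C3. The forecast that the path would run in two stages holds: the path runs in two stages through a single transition state, with no minimum between them.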